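`Fc1cccc(/[CH:3]=[S+:8]/[O-:4])c1.FC(F)(F)[C:9]#[CH:6]`

Two bonds form in this reaction, C3-C9 and O4-C6, and as drawn no connection between two atoms breaks. What gives way is multiple bonding: C3-S8 drops to a single bond, and C9-C6 drops from a triple to a double bond. The whole change is written as one step: `Fc1cccc(/[CH:3]=[S+:8]/[O-:4])c1.FC(F)(F)[C:9]#[CH:6]>>Fc1cccc([C@@H:3]2[S:8][O:4][CH:6]=[C:9]2C(F)(F)F)c1`.

One reactant, `Fc1cccc(/[CH:3]=[S+:8]/[O-:4])c1`, is a chain of three atoms, C3, S8 and O4. Its sulfur carries a formal positive charge and its oxygen a formal negative charge. C3 is the carbon end of this chain, and it bears one hydrogen and an aryl ring with a fluorine at the meta position. As drawn, that ring stands trans to O4 across the carbon-sulfur double bond. The other reactant, `FC(F)(F)[C:9]#[CH:6]`, is a terminal alkyne. Its carbon C9 bears the trifluoromethyl group, and its carbon C6 bears the one hydrogen of the triple bond.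

At the transition state, the reacting atoms form a ring of five atoms: C3, S8, O4, C6 and C9. The carbon end of the chain meets the substituted alkyne carbon, and the oxygen end meets the hydrogen-bearing alkyne carbon.

The product is `Fc1cccc([C@@H:3]2[S:8][O:4][CH:6]=[C:9]2C(F)(F)F)c1`, a neutral molecule that contains a five-membered ring of one sulfur, one oxygen and three carbons. Sulfur and oxygen are neighbours in that ring. In the product, C3 is a saturated ring carbon drawn with defined configuration, and it keeps its hydrogen and the fluorinated aryl ring. C9 keeps the trifluoromethyl group and stands next to C3, so the two substituents sit on adjacent ring atoms. C6 keeps its hydrogen and now carries the ring oxygen, and the ring's one carbon-carbon double bond joins C6 to C9.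

This reaction's class has a card, which rests on 49 reactions of our own computing; each is, as drawn, a 1,3-dipolar cycloaddition of a sulfine (a thiocarbonyl oxide) to an alkyne, and has a path that joins its two ends; all of them are computed here along the path that bonds the substituted carbon of the alkyne to the carbon end of the dipole, and vary in the group trans to the oxygen on the thiocarbonyl S-oxide's hydrogen-bearing carbon and in the group on the triple bond. At ωB97M-V/def2-TZVP//B3LYP-D3(BJ)/def2-SVP in the gas phase, all energies are electronic; a barrier counts from the separated molecules. The card's barriers have a median of 16.8 kcal/mol; eight of ten lie between 14.8 kcal/mol and 23.4 kcal/mol. Tried on its own members, each left out in turn, the median of the others misses the calculated barrier by 2.6 kcal/mol on the mean; 53% of these estimates lie within two kcal/mol. Left out in its turn, this reaction is given 16.9 kcal/mol. Calculated, the barrier is 14.8 kcal/mol. That lies at the lower edge of the span of the card's middle eight tenths. The estimate came out 2.1 kcal/mol too high, a miss about as large as the card's mean error of 2.6 kcal/mol. At the saddle point, C3-C9: between 2.29 Å and 2.43 Å in eight of ten of the card's reactions, 2.35 Å by the card's estimate, 2.34 Å in the calculation; O4-C6: between 1.92 Å and 2.09 Å in eight of ten of the card's reactions, 2.02 Å by the card's estimate, 2.02 Å in the calculation. By how far its bonds have changed, this is an early transition state.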